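The isopropoxy member: `CO[C:1]1=[C:2](OC(C)C)[CH2:6][S:3](=O)(=O)[CH2:4]1>>CO[C:1]([C:2](OC(C)C)=[CH2:6])=[CH2:4].O=[S:3]=O`

The tert-butoxy member: `CO[C:1]1=[C:2](OC(C)(C)C)[CH2:6][S:3](=O)(=O)[CH2:4]1>>CO[C:1]([C:2](OC(C)(C)C)=[CH2:6])=[CH2:4].O=[S:3]=O`

Read from left to right, both reactions drawn here are of one class: each is a cheletropic loss of sulfur dioxide from a 3-sulfolene to a diene.

The single change between the two structures lies in the group on C2: the isopropoxy member carries an isopropoxy group there, the tert-butoxy member a tert-butoxy group. Both groups are joined to C2 through an oxygen atom. The carbon attached to that oxygen bears two methyl groups and a hydrogen in the isopropoxy member, and three methyl groups in the tert-butoxy member. The rest of the drawing is common to both reactants. Each is a ring of five atoms, C1, C2, C6, S3 and C4, with a double bond between C1 and C2, a methoxy group on C1, methylene carbons at C6 and C4, and two oxygen atoms doubly bonded to S3. In both reactions C6-S3 and C4-S3 break, and no bond forms. C6-C2 rises to a double bond, C1-C4 rises to a double bond, and C2-C1 drops to a single bond. The changed group thus stands on an atom with two of these changing bonds, and S3 lies two bonds from C2. The products are sulfur dioxide, which holds S3, and an open-chain diene with methylene ends at C6 and C4, its methoxy group on C1 and the changed group on C2.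

No structure is optimised anew in the solvent model: the geometries are the gas-phase ones; every barrier below is an electronic energy at B3LYP-D3(BJ)/def2-SVP; two barriers that lie 1.0 kcal/mol or less apart count as too close to call; both members' barriers are counted from the reactant at its lowest located minimum. The isopropoxy member comes to a barrier of 18.1 kcal/mol in the gas phase, the tert-butoxy member to one of 19.4 kcal/mol; the gap is 1.3 kcal/mol, and the lower barrier is the isopropoxy member's. In a conductor-like polarizable continuum model of acetonitrile one finds a barrier of 17.9 kcal/mol for the isopropoxy member and of 18.4 kcal/mol for the tert-butoxy member: 0.5 kcal/mol apart, and so too close to call. With the change of medium the isopropoxy member's barrier moves by -0.2 kcal/mol and the tert-butoxy member's by -1.0 kcal/mol; taken as the tert-butoxy member's barrier less the isopropoxy member's, the gap is +1.3 kcal/mol in the gas phase and +0.5 kcal/mol in the conductor-like model of acetonitrile, a move of 0.8 kcal/mol. Over 397 counted pairs, made of 293 reactions of this class, a gap moves by 0.7 kcal/mol in the median where a barrier moves by 0.9 kcal/mol (sizes alone), and by 1.5 kcal/mol or less in eight pairs of ten; among the 225 pairs with a called gap in the gas phase the order is the same in the conductor-like model of acetonitrile for 173, the other way round for 1 and too close to call for 51; this pair is one of those counted. Should a further pair of this class come up, the estimate of the gap in the conductor-like model of acetonitrile is the gap in the gas phase, to within 1.5 kcal/mol in eight cases of ten; a barrier by itself moves by 0.9 kcal/mol in the median, more than a gap (0.7 kcal/mol) but less than twice as far; how true the continuum model is lies outside these numbers. For this pair the gap's move is 0.8 kcal/mol: within the 1.5 kcal/mol of eight in ten; and the order that is called in the gas phase cannot be called in the conductor-like model of acetonitrile.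

How often such an estimate holds was counted on some computed cases of the class; for further cases it may hold less often.

Outside that comparison, on the same geometries, the more reliable ωB97M-V/def2-TZVP gives gas-phase barriers of 32.4 kcal/mol for the isopropoxy member and 32.1 kcal/mol for the tert-butoxy member. By those values the two barriers are too close to rank. In acetonitrile, by the same solvent shifts as above, they become 32.2 kcal/mol for the isopropoxy member and 31.1 kcal/mol for the tert-butoxy member, so there the tert-butoxy member has the lower barrier.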